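`C/[C-:7]=[C:8](\N)[N@H+:2](N)[CH2:4]C`

C4-C7 and C4-N2 are the bonds at stake in `C/[C-:7]=[C:8](\N)[N@H+:2](N)[CH2:4]C>>C/[C:7](=[C:8](\N)[NH:2]N)[CH2:4]C`. A class here gathers steps in which the same bonds change; in this step a carbon-carbon bond forms and a carbon-nitrogen bond breaks; its fellow members are steps that start from one molecule, from a public data set, recomputed here. Membership goes by the changing bonds and by which of them share an atom, not by what else the molecule bears; the largest member has 10 non-hydrogen atoms.

The starting molecule carries two formal charges that cancel, so it is neutral overall. C7 is a vinyl carbon with the negative charge; it bears a methyl group and a double bond to C8. C8 carries an amino group and N2. N2 holds the positive charge and has four neighbours: C8, a hydrogen, an amino group and C4. C4 is the methylene end of an ethyl group. Along the chain C4, N2, C8, C7, three bonds separate the methylene carbon from the charged vinyl carbon. In this step C4-N2 breaks and C4-C7 forms. The product is new at two atoms: C7 now bears an ethyl group beside its methyl group and no charge, and N2 is a neutral nitrogen with three neighbours, C8, a hydrogen and the amino group.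

Electronic energies in the gas phase, barriers from the minimum at the reactant end of the path; both levels on geometries from B3LYP-D3(BJ)/def2-SVP. This step's barrier is 41.9 kcal/mol at B3LYP/def2-SVP and 42.3 kcal/mol at B3LYP-D3(BJ)/def2-SVP: it moves by +0.4 kcal/mol. In its class, 155 steps computed alike, the same change comes to +0.3 kcal/mol in the median and to between -0.3 kcal/mol and +0.8 kcal/mol in eight of ten: this step lies inside that span. In the median the class hardly moves, by +0.3 kcal/mol: what matters is the allowance; what carries over to a next step computed alike is the barrier at B3LYP/def2-SVP plus the class's median, with an allowance of 0.6 kcal/mol, as an estimate of the barrier at B3LYP-D3(BJ)/def2-SVP: it held in eight of ten or more of these steps. If nothing is added, this step's barrier at B3LYP/def2-SVP is 0.4 kcal/mol off the one at B3LYP-D3(BJ)/def2-SVP; the class's median added gives a sum of 42.2 kcal/mol, 0.1 kcal/mol away: within the allowance. This step is itself among the 155 steps counted.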